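I start with the drawn reactant, `Clc1cccc(/[CH:5]=[CH:7]\[CH2:4][O:3][CH:2]=[CH2:9])c1`. C5 carries the chlorophenyl ring and is double-bonded to C7. C7 is joined to the methylene C4. C4 hangs on the oxygen O3. O3 sits on C2, and C2 is double-bonded to the terminal methylene C9. That is an allyl unit and a vinyl unit linked through one oxygen.

Now the product, `Clc1cccc([C@@H:5]([CH2:9][CH:2]=[O:3])[CH:7]=[CH2:4])c1`. C5 is bonded to C9 and still holds the aryl ring. C2 and O3 make an aldehyde. C7 and C4 make a terminal vinyl group. I read off the changes one at a time. C9-C5 forms. O3-C4 breaks. C2-O3 rises to a double bond. C4-C7 rises to a double bond. C9-C2 drops to a single bond. C7-C5 drops to a single bond. One bond forms, one breaks, four change order. I commit to that list.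

At the saddle point the reacting atoms form a ring of six atoms, and its shape is a chair. C5 becomes a stereocentre in the product.

What is open? How high is the barrier? What is the reaction energy? How does each number depend on the level named with it? I need a convention before any energy: the level is B3LYP-D3(BJ)/def2-SVP in the gas phase and the energies are given in electronic energy, unless something else is named; a barrier is counted from the reactant at its lowest located minimum.

At the geometry's own level the calculation finds a barrier of 30.6 kcal/mol in electronic energy above the reactant at its lowest located minimum at B3LYP-D3(BJ)/def2-SVP in the gas phase. Across the step I get a reaction energy in electronic energy between the separate, relaxed molecules of the two sides at B3LYP-D3(BJ)/def2-SVP in the gas phase that comes to -13.9 kcal/mol.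

The other levels are single points on the same set of optimised structures. I take them by name, one after another.

The next level returns a barrier of 37.0 kcal/mol in electronic energy above the reactant at its lowest located minimum at M06-2X/6-31G(d)//B3LYP-D3(BJ)/def2-SVP in the gas phase. Against the geometry's own level, in electronic energy in the gas phase, the change from B3LYP-D3(BJ)/def2-SVP to M06-2X/6-31G(d)//B3LYP-D3(BJ)/def2-SVP raises the barrier, counted from the reactant at its lowest located minimum, by 6.4 kcal/mol. Its companion number is a reaction energy in electronic energy between the separate, relaxed molecules of the two sides at M06-2X/6-31G(d)//B3LYP-D3(BJ)/def2-SVP in the gas phase that comes to -14.3 kcal/mol.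

I keep that functional and change the basis set. The computed result is a barrier of 37.0 kcal/mol in electronic energy above the reactant at its lowest located minimum at M06-2X/def2-TZVP//B3LYP-D3(BJ)/def2-SVP in the gas phase. Here, in electronic energy in the gas phase, the change from B3LYP-D3(BJ)/def2-SVP to M06-2X/def2-TZVP//B3LYP-D3(BJ)/def2-SVP raises the barrier, counted from the reactant at its lowest located minimum, by 6.4 kcal/mol. For the two sides of the step there is a reaction energy in electronic energy between the separate, relaxed molecules of the two sides at M06-2X/def2-TZVP//B3LYP-D3(BJ)/def2-SVP in the gas phase that comes to -13.1 kcal/mol.

One level remains. It comes with a reaction energy in electronic energy between the separate, relaxed molecules of the two sides at ωB97X-D/6-311+G(d,p)//B3LYP-D3(BJ)/def2-SVP in the gas phase that comes to -17.1 kcal/mol. For the saddle point it yields a barrier of 35.3 kcal/mol in electronic energy above the reactant at its lowest located minimum at ωB97X-D/6-311+G(d,p)//B3LYP-D3(BJ)/def2-SVP in the gas phase. As for the shift, in electronic energy in the gas phase, the change from B3LYP-D3(BJ)/def2-SVP to ωB97X-D/6-311+G(d,p)//B3LYP-D3(BJ)/def2-SVP raises the barrier, counted from the reactant at its lowest located minimum, by 4.7 kcal/mol.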